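`C/[CH:5]=[S+:2]/[O-:3].C[C:6]#[C:7]Br>>C[C@H:5]1[S:2][O:3][C:7](Br)=[C:6]1C`

`CC(C)/[CH:5]=[S+:2]/[O-:3].C[C:6]#[C:7]Br>>CC(C)[C@@H:5]1[S:2][O:3][C:7](Br)=[C:6]1C`

The pair shown is made of two reactions of a single class: from left to right as drawn, a 1,3-dipolar cycloaddition of a sulfine (a thiocarbonyl oxide) to an alkyne each time.

One swap separates the two: the methyl member has a methyl group on C5, and the isopropyl member has an isopropyl group there. Left-hand side of each reaction: two molecules. One is the sulfine, with C5 double-bonded to S2 and O3 attached to S2, carrying a formal plus charge on S2 and a formal minus charge on O3. The other is the alkyne, with a triple bond between C6 and C7, a methyl group on C6 and bromine on C7. Right-hand side: one molecule, a five-membered ring running C5, S2, O3, C7, C6 and back to C5. Two bonds are new there: C5-C6 forms and O3-C7 forms. C5-S2 drops to a single bond. C6-C7, triple on the left, is a double bond on the right. The formal charges on S2 and O3 are gone. Note on position: the changed group sits directly on C5 on both sides, an atom whose bonds change. On the left, C5 is the sulfine carbon; on the right, it is the ring carbon between S2 and C6.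

The structures of reactants and products were optimised once, in the gas phase, and both media use them; only the medium changes; the reaction energies stay electronic and at B3LYP-D3(BJ)/def2-SVP; for both members the reaction energy is taken between the separate, relaxed molecules of the two sides, right-hand side less left-hand side; lower means further towards the negative; at 1.0 kcal/mol or less apart, two reaction energies are too close to call.

The methyl member's reaction energy in the gas phase amounts to -65.6 kcal/mol, the isopropyl member's to -67.7 kcal/mol: a difference of 2.1 kcal/mol, and the isopropyl member lies lower.

In a conductor-like polarizable continuum model of toluene the methyl member shows a reaction energy of -63.3 kcal/mol, the isopropyl member one of -65.2 kcal/mol, so that the isopropyl member lies 1.9 kcal/mol lower.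

The isopropyl member's reaction energy less the methyl member's equals the energy of an exchange on paper, in which the isopropyl member's reaction runs forwards and the methyl member's backwards.

The methyl member's reaction energy shifts by +2.3 kcal/mol between the gas phase and the conductor-like model of toluene; the isopropyl member's shifts by +2.5 kcal/mol; the difference was -2.1 kcal/mol and becomes -1.9 kcal/mol: a change of 0.2 kcal/mol.

For this class the count runs over 566 pairs, which draw on 461 reactions: this change of medium shifts a reaction energy by 2.5 kcal/mol and the difference within a pair by 0.3 kcal/mol, median sizes; in eight pairs out of ten the difference changes by at most 0.5 kcal/mol; of 435 pairs with a lower member in the gas phase, that member is still the lower in the conductor-like model of toluene in 422, the other one in none, and the call is too close in 13; that count includes this pair.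

On a further pair from this class, carry the difference in the gas phase over unchanged; eight times out of ten the difference in the conductor-like model of toluene lies within 0.5 kcal/mol of that; in 422 of the 435 ranked pairs the lower member stays the same; the 0.3 kcal/mol of a difference compares with 2.5 kcal/mol for a reaction energy on its own: at least double; the 0.5 kcal/mol reflects how the differences scatter, not how accurate the continuum model is.

Carried over unchanged, this pair's difference would be off by 0.2 kcal/mol, within the 0.5 kcal/mol allowed; in the gas phase as in the conductor-like model of toluene, the lower reaction energy belongs to the isopropyl member.

How often such an estimate holds was counted on some computed cases of the class; for further cases it may hold less often.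

Oxidised sulfur needs a larger basis than def2-SVP. With the geometries unchanged, a better level, ωB97M-V/def2-TZVP, gives gas-phase reaction energies of -54.3 kcal/mol for the methyl member and -55.9 kcal/mol for the isopropyl member.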